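`CC[CH2:8][N:9]1C[CH2:7]1`

Student: How high is the barrier for taking a hydrogen molecule out of this aziridine, and how does the number depend on the level that is used for it?

Tutor: Begin with the bonds. C8-H8 breaks, C7-H7 breaks, and H8-H7 forms. Here is the step with its labels: `CC[CH2:8][N:9]1C[CH2:7]1>>CC[CH-:8][N+:9]1=[CH:7]C1.[H][H]`. In the reactant `CC[CH2:8][N:9]1C[CH2:7]1` the nitrogen N9 belongs to a ring of three atoms and carries a propyl chain. C8 is the carbon of that chain bonded to N9, and C7 is a ring carbon bonded to N9 as well. The two hydrogens that leave therefore sit on the two carbons flanking the nitrogen. The products are the hydrogen molecule `[H][H]` and `CC[CH-:8][N+:9]1=[CH:7]C1`, which is drawn with a negative formal charge on C8, a positive formal charge on N9 and a double bond from N9 to C7. At the saddle point the reacting atoms form a ring of five atoms: H8, C8, N9, C7 and H7.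

Now the questions. What does the climb to that saddle point cost? How do barrier and reaction energy move when other levels are put on the same set of geometries?

One convention is needed before any energy: what follows is electronic energy at B3LYP-D3(BJ)/def2-SVP in the gas phase wherever nothing else is named, with each barrier counted from the minimum at the reactant end of the path. For the climb the calculation gives a barrier of 79.7 kcal/mol in electronic energy above the minimum at the reactant end of the path at B3LYP-D3(BJ)/def2-SVP in the gas phase. For the whole step it gives a reaction energy of 69.5 kcal/mol in electronic energy between the minima at the two ends of the path at B3LYP-D3(BJ)/def2-SVP in the gas phase.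

Take the other two functionals in turn, each as single points on those optimised structures. With the one named next the calculation gives a barrier of 87.9 kcal/mol in electronic energy above the minimum at the reactant end of the path at M06-2X/def2-TZVP//B3LYP-D3(BJ)/def2-SVP in the gas phase. Beside it stands a reaction energy of 74.3 kcal/mol in electronic energy between the minima at the two ends of the path at M06-2X/def2-TZVP//B3LYP-D3(BJ)/def2-SVP in the gas phase. As for the shift, going from B3LYP-D3(BJ)/def2-SVP to M06-2X/def2-TZVP//B3LYP-D3(BJ)/def2-SVP, in electronic energy in the gas phase, raises the barrier, counted from the minimum at the reactant end of the path, by 8.2 kcal/mol.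

The remaining functional gives a barrier of 88.2 kcal/mol in electronic energy above the minimum at the reactant end of the path at ωB97M-V/def2-TZVP//B3LYP-D3(BJ)/def2-SVP in the gas phase. Its value for the whole step is a reaction energy of 76.7 kcal/mol in electronic energy between the minima at the two ends of the path at ωB97M-V/def2-TZVP//B3LYP-D3(BJ)/def2-SVP in the gas phase. Here, going from B3LYP-D3(BJ)/def2-SVP to ωB97M-V/def2-TZVP//B3LYP-D3(BJ)/def2-SVP, in electronic energy in the gas phase, raises the barrier, counted from the minimum at the reactant end of the path, by 8.5 kcal/mol.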